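What does the drawing alone offer? Here it is: `O=c1o[cH:7][c:9](-c2ccccc2)[cH:6][cH:1]1.[CH:2]#[CH:5]>>O=C1O[C@H:7]2[C:9](c3ccccc3)=[CH:6][C@@H:1]1[CH:2]=[CH:5]2`. The forecaster thought at once that the six-membered ring would act as a four-carbon diene running through C7, C9, C6 and C1. As drawn, from left to right, this step is a Diels-Alder reaction of a 2-pyrone with an alkyne. Partner A is `O=c1[cH:1][cH:6][c:9](-c2ccccc2)[cH:7]o1`, which bears C1, C6, C7 and C9, and partner B is `[CH:2]#[CH:5]`, which bears C2 and C5. In the drawing, C7 carries the ring oxygen, C1 stands next to the carbonyl carbon, and the phenyl group sits on C9.

What would the climb cost? The forecaster reasoned that partner A would have to give up part of its cyclic delocalization. The forecaster judged partner B a weak partner because its triple bond was neither polarized nor activated. The forecaster expected a further entropic penalty from joining two molecules into one. From these costs the forecaster inferred a figure for the free-energy barrier.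

And what of the two new bonds? The forecaster reasoned, mistakenly, that the ring oxygen would push electron density onto C7 and make that end the more nucleophilic; the oxygen in fact enriches the far end, C1. The forecaster likewise mistook C1, beside the lactone carbonyl, for the more electron-poor end, which in this pyrone is C7. The pattern on partner A alone should set the difference between the bonds, with partner B symmetric. C7-C5 should be somewhat more advanced and shorter, and C1-C2 should stay longer. The forecaster assumed that the phenyl group would leave this ordering in place. The forecaster pictured both new bonds as partly formed, and it judged the transition state central.

The drawing itself says what has to change: C1-C2 and C7-C5 form, C6-C9 rises to a double bond, C2-C5 drops from a triple to a double bond, and C1-C6 and C9-C7 drop to single bonds. Three things now have to be known: how high the saddle point lies, how long the new bonds are there, and how far the bonding has moved.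

Start with the height. Unless something else is named, an energy here is a free energy (harmonic, 1 M) at ωB97M-V/def2-TZVP on geometries from B3LYP-D3(BJ)/def2-SVP in the gas phase, and a barrier is counted from the separated molecules. Is there one saddle point between the two sides, or several? The path has a single stage, and the saddle point carries a single imaginary frequency of 532i cm-1. Which pair of frontier orbitals stands closer in energy? The gap from the HOMO of partner A to the LUMO of partner B at B3LYP-D3(BJ)/def2-SVP, 7.3 eV, is larger than the gap from the HOMO of partner B to the LUMO of partner A at B3LYP-D3(BJ)/def2-SVP, 6.0 eV. What does it cost to bring the molecules into shape? For the ring, the calculation charges 18.7 kcal/mol of electronic energy to distort partner A into its transition-state shape at B3LYP-D3(BJ)/def2-SVP in the gas phase. The other molecule asks for 11.4 kcal/mol of electronic energy to distort partner B into its transition-state shape at B3LYP-D3(BJ)/def2-SVP in the gas phase. Against these two costs stands an electronic interaction energy of -12.5 kcal/mol between the two distorted partners at the transition state at B3LYP-D3(BJ)/def2-SVP in the gas phase. Does the account close? The 18.7 kcal/mol of electronic energy to distort partner A, the 11.4 kcal/mol of electronic energy to distort partner B and the electronic interaction energy of -12.5 kcal/mol between them add up to the barrier of 17.6 kcal/mol in electronic energy above the separated molecules at B3LYP-D3(BJ)/def2-SVP in the gas phase. For the step itself, the calculation gives a barrier of 31.0 kcal/mol in free energy (harmonic, 1 M) above the separated molecules at ωB97M-V/def2-TZVP//B3LYP-D3(BJ)/def2-SVP in the gas phase. The blind forecast of 33.0 kcal/mol for the barrier in free energy (harmonic, 1 M) above the separated molecules at ωB97M-V/def2-TZVP//B3LYP-D3(BJ)/def2-SVP in the gas phase came out 2.0 kcal/mol too high, which counts as a hit. Across the whole step, the calculation has a reaction energy in free energy (harmonic, 1 M) between the separate, relaxed molecules of the two sides at ωB97M-V/def2-TZVP//B3LYP-D3(BJ)/def2-SVP in the gas phase that comes to -27.5 kcal/mol.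

Next, the lengths at the saddle point. The optimised structure has C1-C2 measuring 2.31 Å at the transition state. The forecast of 2.30 Å for C1-C2 came out 0.01 Å too short, which counts as a hit. The second new bond appears as C7-C5 measuring 2.15 Å. The forecast of 2.20 Å for C7-C5 came out 0.05 Å too long, which counts as a hit. For scale, the finished bonds are C1-C2 measuring 1.53 Å at the product end of the path and C7-C5 measuring 1.52 Å.

What remains to be asked is how far the bonding has travelled, and for that a measure is needed. The charges are IAO charges and the bond orders are of Wiberg's kind, in the IAO basis, at B3LYP-D3(BJ)/def2-SVP. The forming bonds appear as C1-C2 with a bond order of 0.30 at the transition state and C7-C5 with a bond order of 0.37. The ring of partner A shows C6-C9 with a bond order of 1.39, C1-C6 with a bond order of 1.43 and C9-C7 with a bond order of 1.32. Partner B has C2-C5 with a bond order of 2.53. What fraction of the journey do those forming bonds represent? C1-C2 has covered 30% of the way to its product bond order. Likewise, C7-C5 has covered 37% of the way to its product bond order. On average the two forming bonds stand at 33% of their change in bond order. The blind forecast that the transition state would be central does not hold: this is an early transition state.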